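In `O=[C:2]1[CH2:7][C@:3](C2CC2)(C(F)(F)F)[O:5]1>>O=[C:2]=[O:5].FC(F)(F)[C:3](C1CC1)=[CH2:7]` the bonds that have to break are C7-C2 and C3-O5, while C7-C3 and O5-C2 each rise to a double bond. The step drawn here, read from left to right, is a loss of carbon dioxide from a beta-lactone ([2+2] cycloreversion to an alkene). The reactant, `O=[C:2]1[CH2:7][C@:3](C2CC2)(C(F)(F)F)[O:5]1`, holds a four-membered ring whose members are the carbonyl carbon C2, the methylene carbon C7, the substituted carbon C3 and the ring oxygen O5. C2 and C3 are each bonded to the two ring atoms C7 and O5, and they share no bond with each other. Outside the ring, C2 carries a doubly bonded oxygen atom, which stays on C2 in the product. C7 carries two hydrogen atoms, and these stay on C7. C3 carries a cyclopropyl group and a trifluoromethyl group. With C7 and O5, these two groups give C3 four different neighbours, and the reactant is drawn with a defined stereocentre at C3. Neither group stands on C2, C7 or O5, and every substituent of the ring beyond the carbonyl oxygen and the two hydrogen atoms sits on C3. All four bonds of the ring change in this step, and no bond arises between atoms that were unbonded in the reactant. Once C7-C2 and C3-O5 are broken, the ring has come apart into two fragments, one holding C2 and O5, the other holding C3 and C7. One molecule on the left thus gives two molecules on the right. The first fragment, with its carbonyl oxygen, is `O=[C:2]=[O:5]`: C2 now stands between two doubly bonded oxygen atoms, one of them O5. The second fragment is the alkene `[CH2:7]=[C:3](C1CC1)C(F)(F)F`. Its C7 is a methylene end bearing the two hydrogen atoms from the ring, and its C3 bears the cyclopropyl group and the trifluoromethyl group directly on the double bond. The three-membered ring of the cyclopropyl group and the three fluorine atoms of the trifluoromethyl group stand unchanged on both sides of the reaction as drawn. C3 has three neighbours in the alkene, and the stereocentre of the reactant is gone there.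
How far a bond has come means the share that it has made of its change in Wiberg bond order between the path's two ends; energies are electronic, at B3LYP-D3(BJ)/def2-SVP, in the gas phase, counted from the minimum at the reactant end of the path. 36.2 kcal/mol up to the saddle point, -13.4 kcal/mol from end to end of the path. The saddle point in numbers: C7-C2 1.77 Å (bond order 0.57) and C3-O5 2.18 Å (bond order 0.17). On the mean the two breaking bonds have come 60% of their way at the saddle point; the 142 steps of its class computed alike show a median of 59%, eight of ten between 57% and 60%: this step lies at the upper edge of that span. These steps split at their median reaction energy, -14.7 kcal/mol: the more downhill half has its saddle points at a median of 59%, the other half at 59%: in this class the two halves do not part clearly; this step is of the less downhill half. Taken class by class, 87 classes computed alike: the classes' saddle points lie at a median of 27% in the third with the most downhill median reaction energies (-107.9 kcal/mol to -31.5 kcal/mol), 39% in the middle third, 51% in the third at the uphill end (-9.5 kcal/mol to +39.7 kcal/mol); this step's class, at -14.7 kcal/mol, belongs to the middle third; for related steps textbooks know this direction, the more downhill the earlier the saddle point, as the Hammond postulate. In 0 of every 100 steps of this step's class the bond that stands in C7-C2's place is further along at the saddle point than the one in C3-O5's, in 98 the other way round; in 2 the two are level or no call can be made; in this step C3-O5 is the further along.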